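We have the step on the board, so let us read it slowly: `CO[C:7](=O)[CH-:4][N+:9](C)(C)[CH2:1][C:6](Br)=[CH2:5]>>CO[C:7](=O)[C@@H:4]([CH2:5][C:6](Br)=[CH2:1])[N:9](C)C`. On the left, C4 carries the minus sign. It bears one hydrogen and the ester group, whose carbonyl carbon is C7, and it sits directly on N9, which carries the plus sign. N9 also holds two methyl groups and the methylene carbon C1. C1 is joined to C6, which bears the bromine and a double bond to the methylene end C5. So the chain C4, N9, C1, C6, C5 runs over five atoms, with the minus sign at one end of it and a double bond at the other. On the right, C4 still holds the ester group and N9, and N9 is neutral. The bromine stays on C6, the double bond now runs from C6 to C1, and C5 is a methylene joined to C4.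

As drawn, from left to right, this step is a [2,3]-sigmatropic rearrangement of an allylic sulfonium or ammonium ylide.

Reading the drawing bond by bond, C5-C4 forms and C1-N9 breaks. C6-C1 rises to a double bond, and C5-C6 drops to a single bond. What the drawing cannot tell us is how the atoms move between the two sides, and what that costs in energy. Two conventions go on the board for that. Unless something else is named, an energy here is an electronic energy at B3LYP-D3(BJ)/def2-SVP in the gas phase and a barrier is counted from the minimum at the reactant end of the path. The bond orders are of Wiberg's kind, in the IAO basis and the charges are IAO charges.

We keep our eyes on two pairs of atoms, C5 with C4 and C1 with N9. 2% of the way along the stretch of the path in which the bonds change, the electronic energy at B3LYP-D3(BJ)/def2-SVP in the gas phase lies 2.5 kcal/mol above the minimum at the reactant end of the path; C5-C4 measures 2.97 Å (bond order 0.06), C1-N9 measures 1.65 Å (0.78).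

How high is the barrier for this step? The climb comes out as a barrier of 5.0 kcal/mol in electronic energy above the minimum at the reactant end of the path at B3LYP-D3(BJ)/def2-SVP in the gas phase. Beside it, the calculation places a barrier of 12.3 kcal/mol in electronic energy above the minimum at the reactant end of the path at ωB97M-V/def2-TZVP//B3LYP-D3(BJ)/def2-SVP in the gas phase.

Where does the transition state lie? The transition state is reached at 18% of the stretch of the path in which the bonds change.

How far have the bond changes come there? Judged by how far the bond changes have come at the transition state, 28% on average (under 40% early, over 60% late), the transition state is early; the per cent of the stretch says where it lies on the way, which is another measure.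

Which of the two drawn bonds has come further at that saddle point, C5-C4 or C1-N9? At the transition state, C5-C4 is less advanced than C1-N9.

Do the two bonds change together, or one after the other? Along the path C1-N9 changes before C5-C4.

And at which place in the stretch does each of them pass the middle of its change? C1-N9 reaches half of its change at 21% of the stretch of the path in which the bonds change, and C5-C4 reaches half of its change at 62% of that stretch.

The path runs in one stage.

Back at the two pairs, C5 with C4 and C1 with N9, 50% of the way along the stretch of the path in which the bonds change, the electronic energy at B3LYP-D3(BJ)/def2-SVP in the gas phase lies 0.1 kcal/mol above the minimum at the reactant end of the path; C5-C4 measures 2.46 Å (bond order 0.36), C1-N9 measures 2.43 Å (0.17).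

At 50% of that stretch the path is not yet at its end: the energy there lies 37.0 kcal/mol above the minimum at the product end of the path.

The step closes with a -36.9 kcal/mol reaction energy in electronic energy between the minima at the two ends of the path at B3LYP-D3(BJ)/def2-SVP in the gas phase.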